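What the forecaster could see were the structures, the two bonds that break, the level and the medium; what it could not see was any number of the calculation. The step as drawn is `c1coc([C:2]2=[CH:3][C@@H:7]3[CH:1]=[CH:5][C@H:9]2[CH2:4][CH2:11]3)n1>>c1coc(-[c:2]2[cH:9][cH:5][cH:1][cH:7][cH:3]2)n1.[CH2:4]=[CH2:11]`.

As drawn, from left to right, this step is a retro-Diels-Alder loss of an alkene from a bicyclooctadiene to an arene.

The reactant, `[CH:1]1=[CH:5][C@H:9]2[CH2:4][CH2:11][C@@H:7]1[CH:3]=[C:2]2c1ncco1`, is a bicyclic cage with C9 and C7 as its bridgeheads. Three bridges join these two atoms: C2 and C3 with a double bond between them, C5 and C1 with a second double bond, and the saturated pair C4 and C11. The oxazolyl group stands on C2, the neighbour of C9. C9-C4 and C7-C11 break, and the saturated pair leaves as `C=C`. The six ring carbons that remain make up the benzene ring of `[cH:1]1[cH:5][cH:9][c:2](-c2ncco2)[cH:3][cH:7]1`, with the oxazolyl group on C2.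

From these structures the forecaster reasoned that the two bonds would break in one concerted pericyclic step. It thought that both would be activated to a comparable degree, since each would be allylic to a ring alkene. It reasoned that the rigid cage would force them to stretch in concert. The forecaster argued, mistakenly, that partial radical or charge character at C9 could spread through the neighbouring double bond toward the oxazolyl group; that bond would carry it to C3, not to the group, which stands on the middle carbon of the allyl unit. It reasoned from that mistaken premise that C9-C4 should be the longer of the two. It expected the cage to keep the two lengths close. As for the height of the barrier, the forecaster reasoned that two strong sigma bonds would be stretched well before the benzene ring paid back the cost. It expected the oxazolyl group and the gain of the ring to trim the barrier somewhat. The forecaster concluded that the transition state would be central, between the cage and the separated fragments.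

The path has a single stage, and the optimised transition state has a single imaginary frequency of 557i cm-1. The calculation starts from C9-C4 measuring 1.57 Å at the reactant end of the path, and the transition state has C9-C4 measuring 2.07 Å at the transition state. The forecast of 2.30 Å for C9-C4 was 0.23 Å too long. The other breaking bond enters the path with C7-C11 measuring 1.57 Å at the reactant end of the path, and the transition state has C7-C11 measuring 2.14 Å at the transition state. The forecast of 2.22 Å for C7-C11 was 0.08 Å too long, which counts as a hit. Side by side, C9-C4 at the transition state, 2.07 Å, is shorter than C7-C11, 2.14 Å. The forecast that C9-C4 would be the longer of the two does not hold.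

How far have the bonds come at this point? For the answer, by bond order is meant the Wiberg bond order in the IAO basis, by charge the IAO charge, at B3LYP-D3(BJ)/def2-SVP. In the computed structure, the bond order of C9-C4 at the transition state, 0.49, and that of C7-C11, 0.45, are about the same. The bond joining the departing carbons carries a bond order of 1.43 for C11-C4 at the transition state. The two bonds drawn double in the cage carry a bond order of 1.67 for C5-C1 and a bond order of 1.56 for C3-C2. The ring bonds at C9 carry a bond order of 1.21 for C9-C5 and a bond order of 1.16 for C9-C2, and those at C7 carry a bond order of 1.21 for C1-C7 and a bond order of 1.23 for C7-C3. Counted against the two ends of the path, C9-C4 stands at 49% of its change in bond order, and C7-C11 stands at 53% of its change in bond order. The two breaking bonds have made 51% of their change in bond order on average. The motion across the saddle point can be read as well: of the stretching of the two breaking bonds in the imaginary mode, C9-C4 makes up 54%, and of the stretching of the two breaking bonds in the imaginary mode, C7-C11 makes up 46%. The blind forecast that the transition state would be central holds: this is a central transition state.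

Energies come next, and here the level is ωB97M-V/def2-TZVP//B3LYP-D3(BJ)/def2-SVP in the gas phase, energies are told in electronic energy with zero-point energy and a barrier is measured from the minimum at the reactant end of the path, save where something else is named. For the overall step the calculation gives a reaction energy of -4.3 kcal/mol between the minima at the two ends of the path, in electronic energy with zero-point energy at ωB97M-V/def2-TZVP//B3LYP-D3(BJ)/def2-SVP in the gas phase. The next question is the surrounding medium. At B3LYP-D3(BJ)/def2-SVP, in electronic energy, the SMD (solvation model based on density) continuum model of acetonitrile in place of the gas phase moves the barrier, counted from the reactant at its lowest located minimum, by 0.2 kcal/mol: the two values count as about the same. At B3LYP-D3(BJ)/def2-SVP, in electronic energy, the SMD (solvation model based on density) continuum model of toluene in place of the gas phase moves the barrier, counted from the reactant at its lowest located minimum, by 0.5 kcal/mol: the two values count as about the same. What remains is the height of the barrier itself, and how it stands across the methods applied to the same structures. Keeping the structures of the saddle point and of the minima on both sides as B3LYP-D3(BJ)/def2-SVP gave them, the barrier in electronic energy with zero-point energy above the minimum at the reactant end of the path in the gas phase is 26.6 kcal/mol at B3LYP-D3(BJ)/def2-SVP, 32.1 kcal/mol at M06-2X/6-31G(d), 33.4 kcal/mol at ωB97X-D/6-311+G(d,p), 35.3 kcal/mol at ωB97X-D/def2-SVP and 32.9 kcal/mol at ωB97M-V/def2-TZVP. The blind forecast of 39.0 kcal/mol for the barrier in electronic energy with zero-point energy above the minimum at the reactant end of the path at ωB97M-V/def2-TZVP//B3LYP-D3(BJ)/def2-SVP in the gas phase was 6.1 kcal/mol too high.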